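A sceptic begins with what is attached to what. Take the step as drawn: `CCC[C:1]#[N+:4][S-:2].c1cncc([C:8]#[CH:3])c1>>CCC[c:1]1[n:4][s:2][cH:3][c:8]1-c1cccnc1`. A propyl group sits on C1, the carbon triply bonded to N4. N4 carries the positive charge, and S2, bonded to it, carries the negative one. On the alkyne, C3 bears a hydrogen and C8 bears a pyridine ring. Two bonds must form, C1-C8 and S2-C3, so the propyl group and the pyridine ring end up on neighbouring ring carbons. The drawn product holds a five-membered ring.

The step drawn here, read from left to right, is a 1,3-dipolar cycloaddition of a nitrile sulfide to an alkyne.

What has to be known before any number is trusted? First, where the structures come from: the saddle point and the minima on both sides were optimised at B3LYP-D3(BJ)/def2-SVP, and every other level here is a single point on those structures. Then come two open questions. How high is the barrier, and does its value stay put when the level changes?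

To begin, what follows is electronic energy at B3LYP-D3(BJ)/def2-SVP in the gas phase wherever nothing else is named, with each barrier counted from the separated molecules. The calculation finds a barrier in electronic energy above the separated molecules at B3LYP-D3(BJ)/def2-SVP in the gas phase that comes to 5.5 kcal/mol. Across the whole step stands a reaction energy in electronic energy between the separate, relaxed molecules of the two sides at B3LYP-D3(BJ)/def2-SVP in the gas phase that comes to -78.8 kcal/mol.

What does B3LYP/def2-SVP say of these same structures? This single point returns a barrier in electronic energy above the separated molecules at B3LYP/def2-SVP//B3LYP-D3(BJ)/def2-SVP in the gas phase that comes to 15.4 kcal/mol. For the whole step it has a reaction energy in electronic energy between the separate, relaxed molecules of the two sides at B3LYP/def2-SVP//B3LYP-D3(BJ)/def2-SVP in the gas phase that comes to -68.7 kcal/mol. Set against the starting number, in electronic energy in the gas phase, the change from B3LYP-D3(BJ)/def2-SVP to B3LYP/def2-SVP//B3LYP-D3(BJ)/def2-SVP raises the barrier, counted from the separated molecules, by 9.9 kcal/mol.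

And with the basis set changed as well, at B3LYP/6-31G(d)? The answer is a barrier in electronic energy above the separated molecules at B3LYP/6-31G(d)//B3LYP-D3(BJ)/def2-SVP in the gas phase that comes to 15.7 kcal/mol. Between the two sides lies a reaction energy in electronic energy between the separate, relaxed molecules of the two sides at B3LYP/6-31G(d)//B3LYP-D3(BJ)/def2-SVP in the gas phase that comes to -69.4 kcal/mol. In electronic energy in the gas phase, the change from B3LYP-D3(BJ)/def2-SVP to B3LYP/6-31G(d)//B3LYP-D3(BJ)/def2-SVP raises the barrier, counted from the separated molecules, by 10.2 kcal/mol.

Three levels on the triple-zeta basis set remain to be asked. From M06-2X/def2-TZVP comes a barrier in electronic energy above the separated molecules at M06-2X/def2-TZVP//B3LYP-D3(BJ)/def2-SVP in the gas phase that comes to 11.8 kcal/mol. The two sides then stand at a reaction energy in electronic energy between the separate, relaxed molecules of the two sides at M06-2X/def2-TZVP//B3LYP-D3(BJ)/def2-SVP in the gas phase that comes to -77.5 kcal/mol. In electronic energy in the gas phase, the change from B3LYP-D3(BJ)/def2-SVP to M06-2X/def2-TZVP//B3LYP-D3(BJ)/def2-SVP raises the barrier, counted from the separated molecules, by 6.3 kcal/mol.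

What of PBE0-D3(BJ)/def2-TZVP? Its single point yields a barrier in electronic energy above the separated molecules at PBE0-D3(BJ)/def2-TZVP//B3LYP-D3(BJ)/def2-SVP in the gas phase that comes to 6.6 kcal/mol. The whole step comes with a reaction energy in electronic energy between the separate, relaxed molecules of the two sides at PBE0-D3(BJ)/def2-TZVP//B3LYP-D3(BJ)/def2-SVP in the gas phase that comes to -88.0 kcal/mol. In electronic energy in the gas phase, the change from B3LYP-D3(BJ)/def2-SVP to PBE0-D3(BJ)/def2-TZVP//B3LYP-D3(BJ)/def2-SVP raises the barrier, counted from the separated molecules, by 1.1 kcal/mol.

One level is left. Here the saddle point stands at a barrier in electronic energy above the separated molecules at ωB97M-V/def2-TZVP//B3LYP-D3(BJ)/def2-SVP in the gas phase that comes to 10.0 kcal/mol. For the two sides there is a reaction energy in electronic energy between the separate, relaxed molecules of the two sides at ωB97M-V/def2-TZVP//B3LYP-D3(BJ)/def2-SVP in the gas phase that comes to -84.4 kcal/mol. In electronic energy in the gas phase, the change from B3LYP-D3(BJ)/def2-SVP to ωB97M-V/def2-TZVP//B3LYP-D3(BJ)/def2-SVP raises the barrier, counted from the separated molecules, by 4.5 kcal/mol.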